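`CC[C:5]1=[CH:8][C:7](=O)[C@@H:6]1F`

The reactant is a four-membered ring made entirely of carbon, and it carries an ethyl group, a fluorine and a carbonyl oxygen. The ethyl group sits on C5, which is joined by the ring double bond to C8. C8 bears a single hydrogen. C7 is the carbonyl carbon, bonded to C8 on one side and to C6 on the other. C6 is the stereocentre: it carries the fluorine and a hydrogen and is bonded to C5. The fluorine thus stands on one end of the single bond C7-C6, directly next to the carbonyl group, and C5 lies across the ring from C7.

The step as drawn is `CC[C:5]1=[CH:8][C:7](=O)[C@@H:6]1F>>CC/[C:5]([CH:8]=[C:7]=O)=[CH:6]/F`.

As drawn, from left to right, this step is an electrocyclic ring opening of a cyclobutenone to a vinylketene.

Comparing the two sides gives the bookkeeping. C7-C6 breaks, so the ring is lost. C7-C8 rises to a double bond, which gives the cumulated chain ending in the oxygen. C5-C6 rises to a double bond, and C8-C5 drops to a single bond. The ethyl group stays on C5 and the fluorine stays on C6. In the drawn open form the fluorine and the ethyl group stand on opposite sides of the double bond that carries them.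

One would expect the fluorine on C6 to be the decisive group. The forecaster reasoned that reaching the drawn geometry required C6 to rotate with its fluorine inward, toward the emerging ketene. It argued that this sense of rotation would push the fluorine lone pairs into the filled, developing pi system. The forecaster expected the opening to be harder for this ring than for the parent cyclobutenone. The forecaster reasoned that the repulsive inward fluorine would delay the transition state and place it near the middle of the path. The forecaster argued that no intermediate could exist between ring and open ketene; it concluded that the path would run in one continuous stage.

A walk along the path itself needs two conventions. Unless something else is named, an energy here is an electronic energy at B3LYP-D3(BJ)/def2-SVP in the gas phase, and a barrier is counted from the minimum at the reactant end of the path. By bond order is meant the Wiberg bond order in the IAO basis, by charge the IAO charge.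

The bond to look at is C7-C6, the one bond that breaks. Its length and bond order are the quantities to read at each point, alongside the energy. On the climb, attention goes to the distance between C7 and C6.

26% into the stretch of the path in which the bonds change, the electronic energy at B3LYP-D3(BJ)/def2-SVP in the gas phase stands at 25.9 kcal/mol above the minimum at the reactant end of the path; C7-C6 is 1.87 Å long (bond order 0.69).

Where does the transition state lie? The transition state lies at 55% of the stretch of the path in which the bonds change. What does the breaking bond alone say about progress along this stretch? C7-C6 reaches half of its change at 48% of that stretch. As to where the saddle point sits, the blind forecast that the transition state would be central holds: judged by how far the bond changes have come, the transition state is central.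

How high is that saddle point? The calculation arrives at a barrier in electronic energy above the minimum at the reactant end of the path at B3LYP-D3(BJ)/def2-SVP in the gas phase that comes to 35.0 kcal/mol. Beside it stands a barrier in electronic energy above the minimum at the reactant end of the path at ωB97M-V/def2-TZVP//B3LYP-D3(BJ)/def2-SVP in the gas phase that comes to 38.5 kcal/mol. The blind forecast of 34.0 kcal/mol for the barrier in electronic energy above the minimum at the reactant end of the path at B3LYP-D3(BJ)/def2-SVP in the gas phase was 1.0 kcal/mol too low, which counts as a hit.

Beyond the transition state, the same two atoms are the ones to look at.

76% into the stretch of the path in which the bonds change, the electronic energy at B3LYP-D3(BJ)/def2-SVP in the gas phase stands at 30.3 kcal/mol above the minimum at the reactant end of the path; C7-C6 is 2.30 Å long (bond order 0.20). The point at 76% of that stretch is not the path's end: its energy stands 34.3 kcal/mol above the minimum at the product end of the path. The step has a reaction energy in electronic energy between the minima at the two ends of the path at B3LYP-D3(BJ)/def2-SVP in the gas phase that comes to -4.0 kcal/mol.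

How many stages does the path have? The blind forecast that the path would run in one stage holds: the path has a single stage.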